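Question: for the fragmentation `C=[C:5]([C:9](C)=O)[C@H:2](C)[OH:7]>>C=[C:5]=[CH:2]C.C[C:9](=O)[OH:7]`, how high is the barrier at each of the levels applied to it, and by how much does each of them differ from the level of the geometry?

At the saddle point the reacting atoms C5, C9, O7 and C2 form a ring of four atoms, and every change of bonding lies on its edges. In the reactant `C=[C:5]([C:9](C)=O)[C@H:2](C)[OH:7]`, C5 carries the acetyl carbon C9 and the carbinol carbon C2, and C2 carries the hydroxyl oxygen O7. The oxygen O7 and the carbonyl carbon C9 are not bonded to each other; they are linked through C2 and C5. The new bond C9-O7 forms. The bond C9-C5 breaks, and so does C2-O7, which separates the acetyl group and the hydroxyl group from the carbon chain as acetic acid, `CC(=O)O`. The bond C2-C5 rises to a double bond. C5 already holds a double bond to the terminal methylene group, so the hydrocarbon left over is the allene `C=C=CC`.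

The saddle point and the minima on both sides of it were optimised at B3LYP-D3(BJ)/def2-SVP in the gas phase; every other level enters as a single point on those geometries. Two things are open. What barrier does each level assign to this four-membered exchange? By how much does each one stand apart from the value of the geometry's own level?

One convention comes before any energy: what follows is electronic energy at B3LYP-D3(BJ)/def2-SVP in the gas phase wherever nothing else is named, with each barrier counted from the minimum at the reactant end of the path.

For the barriers, on the geometries optimised at B3LYP-D3(BJ)/def2-SVP, the saddle point's and those of the minima on both sides, the barrier in electronic energy above the minimum at the reactant end of the path in the gas phase comes to 67.2 kcal/mol at B3LYP-D3(BJ)/def2-SVP, 67.3 kcal/mol at B3LYP/def2-SVP, 73.5 kcal/mol at M06-2X/def2-TZVP and 70.9 kcal/mol at ωB97M-V/def2-TZVP.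

The reaction energies take the same order of levels. The geometry's own level yields a reaction energy of 10.3 kcal/mol in electronic energy between the minima at the two ends of the path at B3LYP-D3(BJ)/def2-SVP in the gas phase. Leaving out the dispersion term, one obtains a reaction energy of 8.1 kcal/mol in electronic energy between the minima at the two ends of the path at B3LYP/def2-SVP//B3LYP-D3(BJ)/def2-SVP in the gas phase. Next comes a reaction energy of 10.3 kcal/mol in electronic energy between the minima at the two ends of the path at M06-2X/def2-TZVP//B3LYP-D3(BJ)/def2-SVP in the gas phase. The fourth value is a reaction energy of 10.7 kcal/mol in electronic energy between the minima at the two ends of the path at ωB97M-V/def2-TZVP//B3LYP-D3(BJ)/def2-SVP in the gas phase.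

Now the shifts of the barrier against the geometry's own level. Going from B3LYP-D3(BJ)/def2-SVP to B3LYP/def2-SVP//B3LYP-D3(BJ)/def2-SVP, in electronic energy in the gas phase, moves the barrier, counted from the minimum at the reactant end of the path, by 0.1 kcal/mol, which counts as about the same. Going from B3LYP-D3(BJ)/def2-SVP to M06-2X/def2-TZVP//B3LYP-D3(BJ)/def2-SVP, in electronic energy in the gas phase, raises the barrier, counted from the minimum at the reactant end of the path, by 6.3 kcal/mol. Going from B3LYP-D3(BJ)/def2-SVP to ωB97M-V/def2-TZVP//B3LYP-D3(BJ)/def2-SVP, in electronic energy in the gas phase, raises the barrier, counted from the minimum at the reactant end of the path, by 3.7 kcal/mol.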